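Start with what you can read off the drawing: `C[C:4](C)=[N+:3]=[N-:6].C/[CH:9]=[CH:1]\C1OCCO1>>C[C:4]1(C)[N:3]=[N:6][C@@H:1](C2OCCO2)[C@H:9]1C`. C4 carries two methyl groups and a double bond to N3, and N6 is the terminal nitrogen with the negative formal charge. On the alkene, C9 bears a methyl group, C1 bears the dioxolane ring, and the two substituents stand cis. The step drawn here, read from left to right, is a 1,3-dipolar cycloaddition of a diazo compound to an alkene. Which bonds change? C4-C9 forms, N6-C1 forms, C4-N3 drops to a single bond and C9-C1 drops to a single bond. The product holds a new ring of five atoms.

What might you anticipate from the structures alone? The forecaster reasoned that a methyl group and a dioxolanyl group would give the alkene no conjugating acceptor. It expected a large frontier-orbital gap to the dipole. It reasoned that the substituents on C1, C9 and C4 would add to the barrier. The forecaster reasoned that two new sigma bonds would pay for the lost pi bonds. It expected the new ring and the quaternary carbon to cost something, and it expected the step to release energy all the same.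

Now to the calculation. Throughout, energies are given in electronic energy at ωB97M-V/def2-TZVP//B3LYP-D3(BJ)/def2-SVP in the gas phase and a barrier is counted from the separated molecules, unless something else is named. How high is the climb? The calculation gives a barrier of 11.7 kcal/mol at ωB97M-V/def2-TZVP//B3LYP-D3(BJ)/def2-SVP in the gas phase, in electronic energy, above the separated molecules. The blind forecast of 22.0 kcal/mol for the barrier in electronic energy above the separated molecules at ωB97M-V/def2-TZVP//B3LYP-D3(BJ)/def2-SVP in the gas phase turned out 10.3 kcal/mol too high.

What does the zero-point term do? You get a barrier of 13.4 kcal/mol at ωB97M-V/def2-TZVP//B3LYP-D3(BJ)/def2-SVP in the gas phase, in electronic energy with zero-point energy, above the separated molecules. And enthalpy? You arrive at a barrier of 12.3 kcal/mol at ωB97M-V/def2-TZVP//B3LYP-D3(BJ)/def2-SVP in the gas phase, in enthalpy, above the separated molecules.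

The free energy of activation is the difference in Gibbs free energy between the transition state and the starting molecules, the quantity that enters the rate of a step. Here you meet a barrier of 27.7 kcal/mol at ωB97M-V/def2-TZVP//B3LYP-D3(BJ)/def2-SVP in the gas phase, in free energy (harmonic, 1 atm), above the separated molecules. What about the treatment of the low modes? The saddle point stands at a barrier of 27.7 kcal/mol at ωB97M-V/def2-TZVP//B3LYP-D3(BJ)/def2-SVP in the gas phase, in free energy (low modes after Grimme, 1 atm), above the separated molecules. The last question is the standard state. The harmonic treatment yields a barrier of 25.8 kcal/mol at ωB97M-V/def2-TZVP//B3LYP-D3(BJ)/def2-SVP in the gas phase, in free energy (harmonic, 1 M), above the separated molecules. The Grimme treatment yields a barrier of 25.8 kcal/mol at ωB97M-V/def2-TZVP//B3LYP-D3(BJ)/def2-SVP in the gas phase, in free energy (low modes after Grimme, 1 M), above the separated molecules.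

Where does the step lead? The geometry method gives a -30.8 kcal/mol reaction energy at B3LYP-D3(BJ)/def2-SVP in the gas phase, in electronic energy, between the minima at the two ends of the path. The path shows a -39.1 kcal/mol reaction energy at ωB97M-V/def2-TZVP//B3LYP-D3(BJ)/def2-SVP in the gas phase, in electronic energy, between the minima at the two ends of the path. The two sides stand at a -44.6 kcal/mol reaction energy at ωB97M-V/def2-TZVP//B3LYP-D3(BJ)/def2-SVP in the gas phase, in electronic energy, between the separate, relaxed molecules of the two sides. The blind forecast of -36.0 kcal/mol for the reaction energy in electronic energy between the separate, relaxed molecules of the two sides at ωB97M-V/def2-TZVP//B3LYP-D3(BJ)/def2-SVP in the gas phase turned out 8.6 kcal/mol too high.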